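Let's start at the forecaster's desk. It could see two structures, the list of bonds that change, the level, the medium and the question asked, but it could see no number from the calculation. You get the same view now: `FC(F)(F)[C:4]([CH:9]=[CH2:5])=[CH2:8].c1cncc(C[CH:2]=[O:3])c1>>FC(F)(F)[C:4]1=[CH:9][CH2:5][C@@H:2](Cc2cccnc2)[O:3][CH2:8]1`.

As drawn, from left to right, this step is a hetero-Diels-Alder reaction of a diene with a heterodienophile.

Partner A is `[CH2:5]=[CH:9][C:4](=[CH2:8])C(F)(F)F`, which bears C4, C5, C8 and C9, and partner B is `[O:3]=[CH:2]Cc1cccnc1`, which bears C2 and O3.

Read the drawing with me. C4 carries the trifluoromethyl group and is joined to both C8 and C9, and C9 is joined to C5. In the other molecule, C2 carries O3 and a methylene that leads to the pyridine ring. Two bonds form, C5-C2 and C8-O3, and a six-membered ring closes. C9-C4 rises to a double bond. C5-C9 drops to a single bond, C4-C8 drops to a single bond, and C2-O3 drops to a single bond.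

What might you make of that with no computer at hand? The forecaster thought that an aldehyde carbonyl would react well with dienes rich in electrons. It reasoned that the trifluoromethyl group drained density from this diene. It judged that both partners would be poor donors, and that their interaction would be weak. It also expected the loss of translational and rotational freedom to add to the cost in free energy. From those points the forecaster inferred a figure for the barrier.

Next came the two new bonds. The forecaster pictured C2 as the electrophilic end and C5 as the most nucleophilic diene terminus. It expected C5-C2 to be well advanced at the transition state. The forecaster reasoned that C8-O3 would lag because C8 stood next to the deactivated carbon. It expected that bond to stay the longer of the two. The forecaster judged the step to lean endothermic, and it concluded that the transition state would be late.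

Now open the calculation. It locates a saddle point with a single imaginary frequency of 546i cm-1, and along the path the bonds change in one stage. Take the carbon-carbon bond: the optimised structure has C5-C2 measuring 2.07 Å at the transition state. The forecast of 2.05 Å for C5-C2 was 0.02 Å too short, which counts as a hit. And the carbon-oxygen bond? There the structure has C8-O3 measuring 1.96 Å. The forecast of 2.30 Å for C8-O3 was 0.34 Å too long.

Distances are one measure, and electrons give you another. The charges are IAO charges and the bond orders are of Wiberg's kind, in the IAO basis, at B3LYP-D3(BJ)/def2-SVP. Look first at the bonds of the old double-bond framework: the saddle point has C9-C4 with a bond order of 1.38 at the transition state, C5-C9 with a bond order of 1.43 and C4-C8 with a bond order of 1.41. The carbonyl unit has C2-O3 with a bond order of 1.43. How far have the two new bonds come? C5-C2 has covered 45% of the way to its product bond order, and C8-O3 has covered 41% of the way to its product bond order. On average the two forming bonds stand at 43% of their change in bond order. The blind forecast that the transition state would be late does not hold: the saddle point is central.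

Which way does charge travel on the way up? Partner A has given up 0.14 e of charge at the transition state, and partner B has taken up 0.14 e of charge at the transition state. On the frontier orbitals, the gap from the HOMO of partner A to the LUMO of partner B at B3LYP-D3(BJ)/def2-SVP, 5.9 eV, is larger than the gap from the HOMO of partner B to the LUMO of partner A at B3LYP-D3(BJ)/def2-SVP, 5.5 eV.

What does all this cost? What follows is free energy (low modes after Grimme, 1 M) at ωB97M-V/def2-TZVP on geometries from B3LYP-D3(BJ)/def2-SVP in the gas phase, with each barrier counted from the separated molecules, wherever nothing else is named. Begin with the electronic climb, split into its parts: the 26.2 kcal/mol of electronic energy to distort partner A, the 14.4 kcal/mol of electronic energy to distort partner B and the electronic interaction energy of -25.4 kcal/mol between them add up to the barrier of 15.2 kcal/mol in electronic energy above the separated molecules at B3LYP-D3(BJ)/def2-SVP in the gas phase. Now turn to the barrier in free energy, the quantity the forecaster had in view. The barrier in free energy (low modes after Grimme, 1 M) above the separated molecules in the gas phase, always with the saddle point and the minima on both sides as optimised at B3LYP-D3(BJ)/def2-SVP, comes to 30.4 kcal/mol at B3LYP-D3(BJ)/def2-SVP, 35.8 kcal/mol at M06-2X/6-311+G(d,p), 37.2 kcal/mol at M06-2X/def2-TZVP, 32.2 kcal/mol at PBE0-D3(BJ)/def2-TZVP and 37.0 kcal/mol at ωB97M-V/def2-TZVP. The blind forecast of 35.0 kcal/mol for the barrier in free energy (low modes after Grimme, 1 M) above the separated molecules at ωB97M-V/def2-TZVP//B3LYP-D3(BJ)/def2-SVP in the gas phase was 2.0 kcal/mol too low, which counts as a hit.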